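The reactant `CC[C@@H]1[C@@H]2[CH2:9][C@@H:5]2[O:7]1` is a four-membered oxygen ring fused to a three-membered carbon ring. C5 is one of the two carbons shared by both rings. It carries the hydrogen H5, and it is bonded to the ring oxygen O7 and to the methylene carbon C9. The ethyl group sits on the other carbon next to O7 and takes no part in the bond changes. In the product `CC[C@@H]1[C@H]([CH3:9])[C-:5]=[O+:7]1` the three-membered ring is gone. C5-C9 breaks, C5-H5 breaks, and C9-H5 forms, so that C9 ends as a methyl group on the remaining ring. C5 is left with two neighbours only and is drawn with a negative formal charge beside a positively charged O7, to which it is now joined by a double bond. The three reacting atoms C5, C9 and H5 make up a ring of three atoms at the transition state.

What would one expect from the drawings alone? The forecaster reasoned that making a divalent carbon out of a closed-shell bicyclic molecule should cost a great deal of energy. It reasoned that the reverse step should need only a small push, so the forward barrier should sit close to the reaction energy. From this the forecaster concluded that the transition state should look like the product and lie late. The forecaster expected the carbon-carbon bond of the small ring to lengthen at the outset, with the hydrogen expected to migrate only afterwards. The forecaster held that H5 should loosen from C5 ahead of binding to C9, since it would have to detach from the one carbon to become bonded to the other. The forecaster therefore expected two distinct stages through a single transition state, ring opening and then hydrogen transfer.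

Two conventions are needed to follow the path: unless something else is named, an energy here is an electronic energy at B3LYP-D3(BJ)/def2-SVP in the gas phase, and a barrier is counted from the minimum at the reactant end of the path, and bond orders are Wiberg bond orders in the IAO basis. At the reactant end of the stretch the thing to look at is where H5 stands relative to its two carbons and what the ring bond looks like. The calculation places the molecule as follows: 1% into the stretch of the path in which the bonds change, the electronic energy at B3LYP-D3(BJ)/def2-SVP in the gas phase stands at 27.5 kcal/mol above the minimum at the reactant end of the path; C9-H5 is 2.19 Å long (bond order 0.00), C5-H5 is 1.09 Å long (0.93), C5-C9 is 1.81 Å long (0.83).

Next comes the question of where on this stretch the top is reached. According to the calculation, the transition state lies at 41% of the stretch of the path in which the bonds change. On its position, the blind forecast that the transition state would be late does not hold: judged by how far the bond changes have come, the transition state is central. The height of the top comes out in the calculation as a 55.5 kcal/mol barrier in electronic energy above the minimum at the reactant end of the path at B3LYP-D3(BJ)/def2-SVP in the gas phase. A single-point energy on the same geometries gives a 55.0 kcal/mol barrier in electronic energy above the minimum at the reactant end of the path at ωB97M-V/def2-TZVP//B3LYP-D3(BJ)/def2-SVP in the gas phase. On the height, the blind forecast of 52.0 kcal/mol for the barrier in electronic energy above the minimum at the reactant end of the path at B3LYP-D3(BJ)/def2-SVP in the gas phase came out 3.5 kcal/mol too low.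

How are the three bond changes spread along the stretch? The calculation finds that C5-C9 is half changed at 43% of the stretch of the path in which the bonds change, that C5-H5 is half changed at 44% of that stretch, and that C9-H5 is half changed at 45% of that stretch. On the sequence of the two bonds to hydrogen, the blind forecast that C5-H5 would change before C9-H5 along the path stays open: the calculation does not settle it. On the form of the path, the forecast that the path would run in two stages does not hold: along the path the bonds change in one stage.

What remains is the product end, where the points of interest are the new methyl group at C9 and the separation of C5 from its former partners. There the calculation gives this state of the molecule: 98% into the stretch of the path in which the bonds change, the electronic energy at B3LYP-D3(BJ)/def2-SVP in the gas phase stands at 36.2 kcal/mol above the minimum at the reactant end of the path; C9-H5 is 1.11 Å long (bond order 0.92), C5-H5 is 2.12 Å long (0.04), C5-C9 is 2.27 Å long (0.09). At this level the top stands further above the product end, and the reverse step needs a larger push, than the forecaster expected.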